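Which bonds form and which break in `C[C@@H:2]1[C@@H:9](O)[C@:4]1(C)[C:1](=O)O>>C[C@@H:2]([C:1](=O)O)/[C:4](C)=[CH:9]/O`, and in `C[C@@H]1[C@@H]2C[O:10][C@@H:8]2[CH2:7]1>>CC([C@@H]1C[O+:10]=[C-:8]1)[CH3:7]`? Take the first reaction. C2-C1 forms, C4-C1 breaks, C9-C2 breaks, and C4-C9 rises to a double bond. Now the second reaction. C7-H8 forms, C8-H8 breaks, C7-C8 breaks, and C8-O10 rises to a double bond. Each reaction forms one bond and breaks two, and each ends with one new double bond.

The first reaction starts from a three-membered carbon ring with nine heavy atoms, six carbons and three oxygens. Every ring carbon carries something. C2 holds a methyl group and one hydrogen. C9 holds a hydroxyl group and one hydrogen. C4 holds a methyl group and the acid carbon C1, with its two oxygens, and has no hydrogen. Put the bond changes onto that ring and the picture is plain. The carboxylic acid group leaves C4 and lands on C2, one ring carbon over. C2 and C4 stay joined throughout. C9 comes away from C2, and with that the ring is gone. The product is an open chain. C2 now holds its methyl group, its hydrogen, C1 and C4. C4 holds its methyl group and the double bond to C9. C9 keeps its hydroxyl group and its hydrogen, and a hydroxyl group on a carbon of a double bond is an enol. The acid group itself is unchanged inside, with both oxygens still on C1. None of the ten hydrogens changes its partner, and neither side of the drawing bears a formal charge. At the transition state the reacting atoms form a ring of four atoms: C1, C2, C9 and C4.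

The second reaction starts from a molecule of seven heavy atoms, six carbons and one oxygen. Two four-membered rings share one bond. One ring holds O10, C8, a methylene carbon and the other carbon of the shared bond. The other ring is all carbon: C8, C7, the carbon that bears the methyl group, and that same shared carbon. C8 holds one hydrogen, H8, and has three ring neighbours. C7 is a methylene carbon. What moves here is one atom. H8 leaves C8 and lands on C7, next door. C7 and C8 part company, and the all-carbon ring is open. C7 ends as a methyl group. The carbon that bore the methyl group now bears two, and the unit hangs on the oxygen ring as an isopropyl group. That oxygen ring stays closed. C8 ends with no hydrogen and two neighbours, O10 and the shared carbon. The product is drawn with a plus charge on O10, a minus charge on C8 and a double bond between them. The ten hydrogens are all still there, nine of them on the carbons they began on. At the transition state three of the four named atoms form a ring, and a bond that changes lies outside it.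

Side by side, the two drawings share some things. Each starts with six carbons and ten hydrogens. Each opens an all-carbon ring. Each takes one atom or group off one carbon and puts it on the next. They also part in many ways. The group that travels in the first reaction is a carboxylic acid group, and in the second reaction it is a lone hydrogen. The first reaction ends with no ring at all, the second with one four-membered ring. The new double bond joins two carbons in the first reaction, and a carbon to the oxygen in the second. The first product is neutral at every atom, and the second carries two formal charges that cancel. Read against each other, one or more of the bonds that form or break in the second reaction end at a hydrogen atom, in the first reaction none does; both start from one molecule and end as one; the two are paired because their electronic barriers lie within 5.0 kcal/mol, their heavy atoms within three, they share no molecule and are not of one class.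

Back at the starting molecules, eight hydrogens in the first reaction sit on carbon and two on oxygen, and in the second reaction all ten sit on carbon. All barriers here stand at ωB97M-V/def2-TZVP on geometries from B3LYP-D3(BJ)/def2-SVP in the gas phase; each barrier is counted from the minimum at the reactant end of the path. Zero-point and thermal terms come from a frequency calculation at B3LYP-D3(BJ)/def2-SVP, at 298.15 K. The barrier of the first reaction, kind by kind, in kcal/mol: 76.3 (electronic energy), 73.6 (with zero-point energy), 73.6 (enthalpy), 73.8 (free energy, harmonic, 1 atm), 73.7 (free energy, low modes after Grimme, 1 M). The second reaction's barrier in kcal/mol: electronic energy 71.6; with zero-point energy 67.7; enthalpy 67.9; free energy (harmonic, 1 atm) 67.8; free energy (low modes after Grimme, 1 M) 67.5.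

Both drawings keep one molecule on each side of the arrow. A move of the standard state from 1 atm to 1 M changes neither free-energy barrier: one species goes in and one saddle point comes out in each reaction. The low modes' treatment after Grimme moves the first reaction's barrier by -0.1 and the second's by -0.3 kcal/mol in the last step, apart from the standard state.

The first reaction's barrier is the higher in both: by 4.7 kcal/mol in electronic energy and by 6.2 kcal/mol in free energy (low modes after Grimme, 1 M), a gap wider by 1.5 kcal/mol. Step by step, the first reaction's barrier less the second's changes by +1.2 with zero-point energy, by -0.2 on the way to enthalpy, by +0.3 on the way to free energy and by +0.2 kcal/mol in the last step: together +1.5 kcal/mol, from +4.7 kcal/mol in electronic energy to +6.2 kcal/mol in free energy (low modes after Grimme, 1 M); a plus raises the first reaction's barrier against the second's. No other step moves the gap as far as zero-point energy does; that step leads in 74 of every 100 pairs of this kind (a hydrogen at the changing bonds in one reaction alone; both from one molecule to one) drawn as this one is, computed alike, in which one step leads at all. With zero-point energy the second reaction's barrier changes by -3.9 and the first reaction's by -2.7 kcal/mol: the lower step, by 1.2 kcal/mol, is the second reaction's.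

In the fused starting molecule, C8-H8 sits on a carbon of the bond that the two four-membered rings share, next to O10 and C7. In the calculation, the first reaction has ten modes above 2,500 cm-1 in the reactant and ten at the saddle point; the second has ten and nine; in both the first count equals the number of bonds to hydrogen atoms; the second reaction has one such mode fewer at its saddle point and one bond to hydrogen that breaks, C8-H8; the first reaction has none fewer and none that breaks. Now sort each molecule into its bonds to hydrogen and everything else: of the two zero-point steps the modes above 2,500 cm-1 give -0.1 in the first reaction and -4.3 kcal/mol in the second, 4.2 kcal/mol apart, the lower in the second reaction; all other modes together give -2.6 in the first and +0.4 kcal/mol in the second. For our pair, where a hydrogen shifts from carbon to carbon in the second reaction, as in 79 of 100 pairs of this kind, the reaction with a hydrogen among the atoms whose bonds form or break has the lower zero-point step; this share is counted over all pairs of the kind, and asks only which zero-point step is the lower. The modes above 2,500 cm-1 are the stretches of the bonds to hydrogen; in the second reaction the hydrogen whose bond breaks has no such stretch at the saddle point, and that stretch's zero-point energy comes off the barrier; all other modes together take back 3.0 kcal/mol of the 4.2 kcal/mol that the modes above 2,500 cm-1 put between the two zero-point steps.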